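A: Start with the drawing, `ON=C1C[NH:9][CH2:7]1`. It is a ring of four atoms: the amine nitrogen N9, two methylene carbons, and a carbon that carries the oxime group. C7 is one of the methylenes. It is bonded to N9 on one side and to the oxime carbon on the other.

B: And the product?

A: `ON=C1C[NH2+:9][CH-:7]1`. H7 has moved from C7 to the neighbouring N9, so the nitrogen is drawn with a positive charge and C7 with a negative one. C7-H7 breaks and N9-H7 forms. C7, N9 and H7 make a ring of three atoms at the transition state.

B: What would one expect from the structures alone?

A: The forecaster reasoned that the hydrogen would have to pass over the edge between two directly bonded atoms. It expected poor overlap with both partners there, so the shift should be costly in itself. The forecaster judged that the charged product would lie high in energy without a medium to steady the charges. It thought that the oxime group next to C7 could take up some of the negative charge, but that the step would still be strongly uphill. From this the forecaster inferred that the transition state would lie toward the product side.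

B: And the sequence of the two bonds?

A: The forecaster argued that the bond to carbon would have to lengthen to bring the hydrogen toward nitrogen, so it expected the cleavage to lead and the new bond to lag. It still expected one passage over one saddle point, with no intermediate.

B: Then walk the path. Conventions, please.

A: For the energies, what follows is electronic energy at B3LYP-D3(BJ)/def2-SVP in the gas phase wherever nothing else is named, with each barrier counted from the minimum at the reactant end of the path. For the bonds, the bond orders are of Wiberg's kind, in the IAO basis.

B: Where does H7 stand on the way up, between its two partners?

A: In the calculation, 20% into the stretch of the path in which the bonds change, the electronic energy at B3LYP-D3(BJ)/def2-SVP in the gas phase stands at 52.6 kcal/mol above the minimum at the reactant end of the path; N9-H7 is 1.44 Å long (bond order 0.13), C7-H7 is 1.15 Å long (0.76).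

B: Where is the top?

A: In the calculation, the transition state comes at 58% of the stretch of the path in which the bonds change. On that question, the blind forecast that the transition state would be late holds: judged by how far the bond changes have come, the transition state is late.

B: How high is it?

A: The calculation gives a 68.9 kcal/mol barrier in electronic energy above the minimum at the reactant end of the path at B3LYP-D3(BJ)/def2-SVP in the gas phase. The same geometries give a 69.6 kcal/mol barrier in electronic energy above the minimum at the reactant end of the path at ωB97M-V/def2-TZVP//B3LYP-D3(BJ)/def2-SVP in the gas phase. On the height, the blind forecast of 58.0 kcal/mol for the barrier in electronic energy above the minimum at the reactant end of the path at B3LYP-D3(BJ)/def2-SVP in the gas phase came out 10.9 kcal/mol too low.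

B: Now the order. What marks do we have for each bond?

A: For the breaking bond, C7-H7 is half changed at 47% of the stretch of the path in which the bonds change. For the forming bond, N9-H7 is half changed at 52% of that stretch. On the sequence, the blind forecast that C7-H7 would change before N9-H7 along the path stays open: the calculation does not settle it.

B: Look past the top, near the product end. What is left between H7 and C7 there, and what does the energy do?

A: In the calculation, 93% into the stretch of the path in which the bonds change, the electronic energy at B3LYP-D3(BJ)/def2-SVP in the gas phase stands at 60.4 kcal/mol above the minimum at the reactant end of the path; N9-H7 is 1.03 Å long (bond order 0.80), C7-H7 is 1.71 Å long (0.07).

B: And is there any second episode hidden along the way?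

A: On the shape of the path, the blind forecast that the path would run in one stage holds: the path has a single stage.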